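`CC(C)(C)/[CH:4]=[CH:2]/[CH2:1][SiH:5](C)C>>CC(C)(C)[C@H:4]([SiH:5](C)C)[CH:2]=[CH2:1]`

`C[SiH:5](C)[CH2:1]/[CH:2]=[CH:4]/c1cccc(F)c1>>C[SiH:5](C)[C@H:4](c1cccc(F)c1)[CH:2]=[CH2:1]`

The two reactions shown share their class: either one, taken from left to right as drawn, is a 1,3-silyl shift of an allylsilane.

The tert-butyl member and the 3-fluorophenyl member share the same four reacting atoms: the carbon chain C1, C2, C4 and the silicon atom Si5, which carries two methyl groups and one hydrogen. On the left-hand side of each reaction stands an allylsilane: Si5 is bonded to the methylene carbon C1, C1 is singly bonded to C2, and C2 is doubly bonded to C4, with the double bond drawn trans. On the right-hand side stands the isomer in which Si5 is bonded to C4; C1 is now the methylene end of a vinyl group, and C4 is a stereocentre bearing one hydrogen. The right-hand side has the new bond Si5-C4, which the left-hand side lacks, and Si5-C1 is lost. C1-C2 rises to a double bond and C2-C4 drops to a single bond. The changed group sits on C4, an atom whose bonds change, on both sides of the reaction. In the tert-butyl member it is a tert-butyl group, joined through its quaternary carbon. In the 3-fluorophenyl member it is a 3-fluorophenyl ring, joined through a ring carbon, with the fluorine further off, at the meta position.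

One definition serves both members: right-hand side less left-hand side, taken between the reactant and the product, each at its lowest located minimum; two reaction energies within 1.0 kcal/mol of each other are too close to call; otherwise the more negative one is named as the lower; the level B3LYP-D3(BJ)/def2-SVP and the gas phase are common to the four reaction energies; reactants and products keep the structures optimised at B3LYP-D3(BJ)/def2-SVP, where their harmonic frequencies are computed as well; in the zero-point-corrected energy each molecule's electronic energy is raised by the zero-point energy of its harmonic vibrations.

Taken in electronic energy, the reaction energy is 4.2 kcal/mol in the tert-butyl member's case and 5.5 kcal/mol in the 3-fluorophenyl member's: a difference of 1.3 kcal/mol, and the tert-butyl member lies lower.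

The tert-butyl member's reaction energy in the zero-point-corrected energy amounts to 4.5 kcal/mol, the 3-fluorophenyl member's to 5.2 kcal/mol; the two differ by 0.7 kcal/mol: too close to call.

Run the 3-fluorophenyl member's reaction forwards and the tert-butyl member's backwards, on paper: the energy of that exchange is the 3-fluorophenyl member's reaction energy less the tert-butyl member's.

The step from electronic energy to the zero-point-corrected energy changes the reaction energy of the tert-butyl member by +0.3 kcal/mol and that of the 3-fluorophenyl member by -0.3 kcal/mol; with its sign, the difference is +1.3 kcal/mol before and +0.7 kcal/mol after the change, 0.6 kcal/mol apart.

Within the class (241 counted pairs from 183 reactions), one reaction energy shifts by 0.2 kcal/mol and a pair's difference by 0.2 kcal/mol (median sizes); in eight pairs out of ten the difference changes by 0.3 kcal/mol at most; a lower member can be named in electronic energy in 133 pairs: in the zero-point-corrected energy the same member is lower in 120, the other in none, and the call is too close in 13; this pair is part of that count.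

Looking ahead to the next pair of this class, the difference in the zero-point-corrected energy can be put equal to the one in electronic energy, a rule that is off by 0.3 kcal/mol or less eight times out of ten; the lower member stays the lower in 120 of 133 pairs that can be ranked; in this class one reaction energy alone shifts no more than a difference changes: 0.2 kcal/mol against 0.2 kcal/mol in the median; what is measured is the change of the kind of energy, not the error of the harmonic treatment.

Carried over unchanged, this pair's difference would be off by 0.6 kcal/mol, outside the 0.3 kcal/mol allowed; the tert-butyl member lies lower in electronic energy, while in the zero-point-corrected energy no lower member can be named.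

How often such an estimate holds was counted on some computed cases of the class; for further cases it may hold less often.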